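Two molecules meet in `CCOC(=O)/[CH:4]=[S+:8]/[O-:9].CS[CH:5]=[CH2:2]>>CCOC(=O)[C@@H:4]1[S:8][O:9][CH2:2][C@H:5]1SC`, and the groups on their reacting atoms can be read off the drawing. On the left, C4 carries an ethyl ester group and one hydrogen, and it is doubly bonded to S8, which bears the formal positive charge. O9, bonded to S8, bears the formal negative charge. In the partner, C5 carries a methylthio group and one hydrogen, while C2 is a methylene end.

Which bonds must change? Two bonds form: C4-C5 and O9-C2. C4-S8 drops to a single bond, and C5-C2 drops to a single bond. The product, as drawn, holds a ring of five atoms, C4, S8, O9, C2 and C5, with the ester group on C4 and the methylthio group on C5, and the formal charges are gone. The step drawn here, read from left to right, is a 1,3-dipolar cycloaddition of a sulfine (a thiocarbonyl oxide) to an alkene. This sulfine has two forms, and this step starts from the one with the larger group on carbon across from the oxygen; its barrier and reaction energy count from that form alone.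

What was the geometry of the path, and where was it found? The saddle point and the minima on both sides were optimised at B3LYP-D3(BJ)/def2-SVP, and every other level named below is a single point on those geometries. At the saddle point the reacting atoms form a ring of five atoms; the shape is exo, with the methylthio group as the reference group, and the carbonyl group on C4 is s-trans.

How high is the barrier on these geometries, and how far does the number differ from one level to another? For all that comes next, energies are given in electronic energy at B3LYP-D3(BJ)/def2-SVP in the gas phase and a barrier is counted from the separated molecules, unless something else is named.

Take the shifts first, level by level. One single point carries the functional name of the reference with another basis set: with B3LYP-D3(BJ)/def2-SVP as the reference, B3LYP/6-31G(d)//B3LYP-D3(BJ)/def2-SVP gives a barrier, counted from the separated molecules, that is 9.6 kcal/mol higher, in electronic energy in the gas phase (this shift includes the effect of dropping the dispersion correction). The next keeps the basis set of the reference and names another functional: from B3LYP-D3(BJ)/def2-SVP to PBE0-D3(BJ)/def2-SVP//B3LYP-D3(BJ)/def2-SVP the barrier, counted from the separated molecules, moves by 0.0 kcal/mol: the two values count as about the same; both barriers are in electronic energy in the gas phase. Two further levels share a basis set of their own. With B3LYP-D3(BJ)/def2-SVP as the reference, ωB97M-V/def2-TZVP//B3LYP-D3(BJ)/def2-SVP gives a barrier, counted from the separated molecules, that is 14.5 kcal/mol higher, in electronic energy in the gas phase. With B3LYP-D3(BJ)/def2-SVP as the reference, ωB97X-D/def2-TZVP//B3LYP-D3(BJ)/def2-SVP gives a barrier, counted from the separated molecules, that is 16.6 kcal/mol higher, in electronic energy in the gas phase.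

What, then, are the barriers themselves, taken in the same order of levels? In the calculation, on the geometries optimised at B3LYP-D3(BJ)/def2-SVP, the saddle point's and those of the minima on both sides, the barrier in electronic energy above the separated molecules in the gas phase comes to 7.9 kcal/mol at B3LYP-D3(BJ)/def2-SVP, 17.5 kcal/mol at B3LYP/6-31G(d), 7.9 kcal/mol at PBE0-D3(BJ)/def2-SVP, 22.4 kcal/mol at ωB97M-V/def2-TZVP and 24.5 kcal/mol at ωB97X-D/def2-TZVP.

The other end of the path remains: how much energy separates the two sides of the step? The calculation begins with a -45.6 kcal/mol reaction energy at B3LYP-D3(BJ)/def2-SVP in the gas phase, in electronic energy, between the separate, relaxed molecules of the two sides. Next stands a -34.5 kcal/mol reaction energy at B3LYP/6-31G(d)//B3LYP-D3(BJ)/def2-SVP in the gas phase, in electronic energy, between the separate, relaxed molecules of the two sides. After it comes a -52.8 kcal/mol reaction energy at PBE0-D3(BJ)/def2-SVP//B3LYP-D3(BJ)/def2-SVP in the gas phase, in electronic energy, between the separate, relaxed molecules of the two sides. Then comes a -37.3 kcal/mol reaction energy at ωB97M-V/def2-TZVP//B3LYP-D3(BJ)/def2-SVP in the gas phase, in electronic energy, between the separate, relaxed molecules of the two sides, and the list closes with a -32.9 kcal/mol reaction energy at ωB97X-D/def2-TZVP//B3LYP-D3(BJ)/def2-SVP in the gas phase, in electronic energy, between the separate, relaxed molecules of the two sides.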